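`Clc1cccc(C[S:6][O:1][CH2:3][C:9]#[CH:2])c1`

Look at what hangs on the reacting atoms, class. S6 carries a chlorobenzyl group and O1. O1 is joined to the methylene carbon C3, C3 to the alkyne carbon C9, and C9 by a triple bond to the terminal carbon C2, which bears one hydrogen. You have the step as drawn here: `Clc1cccc(C[S:6][O:1][CH2:3][C:9]#[CH:2])c1>>Clc1cccc(C[S@:6]([CH:2]=[C:9]=[CH2:3])=[O:1])c1`. As drawn, from left to right, this step is a [2,3]-sigmatropic rearrangement of a propargylic sulfenate to an allenyl sulfoxide.

What must change? C2-S6 forms and C3-O1 breaks. C9-C3 rises to a double bond, O1-S6 rises to a double bond, and C2-C9 drops from a triple to a double bond. Count the atoms S6, O1, C3, C9 and C2: at the transition state the reacting atoms form a ring of five atoms.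

What would you expect from the structures alone? The forecaster reasoned that the sulfenate was a high-energy species and that the sulfoxide was much more stable. The forecaster concluded that the transition state should be early and should resemble the sulfenate. The forecaster thought C3-O1 was the weakest link. It reasoned that this bond would change before C2-S6 because the sulfur had to swing over a long distance to reach C2. A single transition state with no intermediate was expected, so the path would run in one stage. The forecaster also estimated a value for the electronic barrier.

Now walk the path with me, from the reactant end toward the product end. The level is B3LYP-D3(BJ)/def2-SVP in the gas phase and the energies are given in electronic energy, unless something else is named; a barrier is counted from the minimum at the reactant end of the path. Bond orders are Wiberg bond orders in the IAO basis. Keep your eyes on two pairs of atoms, S6 with C2 and C3 with O1. For these two pairs, at 1% of the stretch of the path in which the bonds change the electronic energy at B3LYP-D3(BJ)/def2-SVP in the gas phase is 10.6 kcal/mol above the minimum at the reactant end of the path, with C2-S6 at 2.89 Å (bond order 0.04), C3-O1 at 1.48 Å (0.88).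

Where does the transition state lie? The transition state lies at 42% of the stretch of the path in which the bonds change. The blind forecast that the transition state would be early does not hold: judged by how far the bond changes have come at the transition state, 46% on average (under 40% early, over 60% late), the transition state is central; the per cent of the stretch says where it lies on the way, which is another measure.

How high is the pass? The calculation has a barrier in electronic energy above the minimum at the reactant end of the path at ωB97M-V/def2-TZVP//B3LYP-D3(BJ)/def2-SVP in the gas phase that comes to 23.1 kcal/mol. Beside it stands a barrier in electronic energy above the minimum at the reactant end of the path at B3LYP-D3(BJ)/def2-SVP in the gas phase that comes to 20.9 kcal/mol. The blind forecast of 18.0 kcal/mol for the barrier in electronic energy above the minimum at the reactant end of the path at B3LYP-D3(BJ)/def2-SVP in the gas phase was 2.9 kcal/mol too low.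

Do C3-O1 and C2-S6 change together, or one after the other? C3-O1 and C2-S6 are about equally far along at the transition state. C3-O1 is half changed at 44% of the stretch of the path in which the bonds change, and C2-S6 is half changed at 46% of that stretch. On the sequence of the two bonds, the blind forecast that C3-O1 would change before C2-S6 along the path stays open: the calculation does not settle it. The forecast that the path would run in one stage holds: the path runs in one stage.

Look once more at C2-S6 and C3-O1: at 49% of the stretch of the path in which the bonds change the electronic energy at B3LYP-D3(BJ)/def2-SVP in the gas phase is 20.3 kcal/mol above the minimum at the reactant end of the path, with C2-S6 at 2.26 Å (bond order 0.46), C3-O1 at 1.97 Å (0.39).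

The point at 49% of that stretch is not the path's end: its energy stands 18.9 kcal/mol above the minimum at the product end of the path. The calculation gives a reaction energy of 1.4 kcal/mol in electronic energy between the minima at the two ends of the path at B3LYP-D3(BJ)/def2-SVP in the gas phase. A basis as small as def2-SVP describes oxidised sulfur poorly. B3LYP-D3(BJ)/def2-SVP puts this step's reaction energy too high: on the same geometries ωB97M-V/def2-TZVP gives -5.4 kcal/mol. In electronic energy the step is therefore downhill, not uphill.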